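Student: Which bonds change when `CC(C=O)C(O)O` splits into `CC=C(O)O` and `C=O`, and how high is the barrier?

Tutor: Read the drawn structures before anything else. In the labelled reactant, `C[CH:3]([CH:4]=O)[CH:5](O)O`, C3 bears a methyl group, the aldehyde carbon C4 and the carbon C5. C5 bears two hydroxyl groups and the hydrogen H5. C4 is doubly bonded to oxygen and has one hydrogen of its own. In the products, the former H5 sits on C4. That means C4-H5 forms, C5-H5 breaks and C3-C4 breaks. Between C3 and C5 the drawing shows a single bond in the reactant and a double bond in the product. The reacting atoms H5, C5, C3 and C4 make a ring of four atoms at the transition state.

What would one say from the structures alone? A forecaster expected a high barrier, because three bonds would have to change within so small a ring. It reasoned that the partial bonds to the bridging hydrogen would be badly bent. The forecaster thought that H5 would go to C4 with the character of a hydride, and that the lone pairs of the two hydroxyl groups would steady positive character on C5. It reasoned that these groups would moderate the barrier. For the geometry, the forecaster argued that cleavage of C3-C4 would supply the electrons that push H5 off C5. It therefore expected C3-C4 to be strongly stretched at the saddle point, and it expected C4-H5 to be still a long, partly formed bond.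

Bond orders (Wiberg, IAO basis) and IAO charges are ours, at B3LYP-D3(BJ)/def2-SVP on the geometries of the RGD1 data set. The saddle point and the energies are that set's own: electronic energies at B3LYP-D3/TZVP in the gas phase, each side as the set optimised it, each molecule on its own. The set assigned the saddle point to this reaction with a trained classifier, and it reports no path followed from it at a DFT level.

Now the picture at the saddle point. The optimised structure has 1.26 Å for C4-H5 and 1.74 Å for C5-H5 and 1.63 Å for C3-C4 at the transition state. For the new bond to hydrogen, the forecast of 1.40 Å for C4-H5 came out 0.14 Å too long, which counts as a hit. On the bond between the two carbons, the forecast of 2.10 Å for C3-C4 came out 0.47 Å too long.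

How far has each bond come? By bond order, C4-H5 has made 69% of its change in bond order, and C3-C4 has made 18% of its change in bond order. The bond that gives up the hydrogen comes next: C5-H5 has made 78% of its change in bond order. The forecast that C3-C4 would be further along than C4-H5 at the transition state does not hold: at the transition state, C3-C4 is less advanced than C4-H5; by the shares of their change, 69% for C4-H5 and 18% for C3-C4. As to where the saddle point stands between the two sides, the saddle point is central.

Only now the energies. The calculation finds a 65.2 kcal/mol barrier above the reactant. The blind forecast of 58.0 kcal/mol for the barrier came out 7.2 kcal/mol too low. Comparing the two sides yields a reaction energy that comes to 28.0 kcal/mol. For the way back there is a reverse barrier above the separate products that comes to 37.2 kcal/mol.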